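Notes to self, azide plus alkene, walked from the reactant end. Starting situation: two separate molecules, nothing joined yet. The azide is `CC[N:2]=[N+:9]=[N-:7]`. Its ethyl group hangs on N2, then comes the central N9 with the formal positive charge, then the terminal N7 with the formal negative charge. The alkene is `C[C:1](C)=[CH2:8]`. C1 carries both methyl groups and C8 is the methylene end. The product is `CC[N:2]1[N:9]=[N:7][C:1](C)(C)[CH2:8]1`, a ring of five atoms as drawn.

Bookkeeping from the drawings. N2-C8 forms, so the nitrogen with the ethyl group joins the methylene end. N7-C1 forms, so the terminal nitrogen joins the carbon with the two methyl groups. C8-C1 drops to a single bond. N2-N9 drops to a single bond as well. N9 stays in the middle of the nitrogen chain and bonds to neither carbon. At the transition state the reacting atoms N2, N9, N7, C1 and C8 form a ring of five atoms.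

Questions to carry along the path. Where in the stretch of bond changes does the transition state lie? How long are the two new contacts at the top? How high is the barrier? Does the path pass through anything in between, or is it a single sweep? Where does each of the two new bonds reach its midpoint?

Conventions, so I do not mix things up later: unless something else is named, an energy here is an electronic energy at B3LYP-D3(BJ)/def2-SVP in the gas phase, and a barrier is counted from the complex of the two partners. Also, the charges are IAO charges and the bond orders are of Wiberg's kind, in the IAO basis.

Start of the stretch. The things to look at are the two nitrogen-carbon gaps and the energy that goes with them. The calculation finds that 3% into the stretch of the path in which the bonds change, the electronic energy at B3LYP-D3(BJ)/def2-SVP in the gas phase stands at 10.8 kcal/mol above the complex of the two partners; N2-C8 is 2.51 Å long (bond order 0.06), N7-C1 is 2.59 Å long (0.05).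

Next thing to look for is the top of the profile and the same two gaps there. On its location, the transition state lies at 41% of the stretch of the path in which the bonds change. At that spot, 41% into the stretch of the path in which the bonds change, the electronic energy at B3LYP-D3(BJ)/def2-SVP in the gas phase stands at 19.8 kcal/mol above the complex of the two partners; N2-C8 is 2.16 Å long (bond order 0.33), N7-C1 is 2.18 Å long (0.33). As a verdict on position, judged by how far the bond changes have come, the transition state is early.

Now the height itself. The path's own level gives a barrier in electronic energy above the complex of the two partners at B3LYP-D3(BJ)/def2-SVP in the gas phase that comes to 19.8 kcal/mol. A single-point energy on the same geometries yields a barrier in electronic energy above the complex of the two partners at ωB97M-V/def2-TZVP//B3LYP-D3(BJ)/def2-SVP in the gas phase that comes to 24.6 kcal/mol.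

What about the shape of the profile past the top? Here the path runs in one stage.

Then the midpoints of the two new bonds, each taken on its own. In the computed bond orders, N2-C8 is half changed at 54% of the stretch of the path in which the bonds change. For the other contact, N7-C1 is half changed at 53% of that stretch.

Product end. What remains to check is where the two nitrogen-carbon distances and their bond orders stand once the ring is closed, and where the energy sits relative to the starting complex. For the closing point the computed path has this: 98% into the stretch of the path in which the bonds change, the electronic energy at B3LYP-D3(BJ)/def2-SVP in the gas phase stands at 15.4 kcal/mol below the complex of the two partners; N2-C8 is 1.57 Å long (bond order 0.92), N7-C1 is 1.60 Å long (0.89).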